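Two reactions: the cyanomethyl member `C/[N:5]=[C:9](C)/[CH:1]=[C:8](/C)[O:4][C:6](=O)CC#N>>C[N:5](/[C:9](C)=[CH:1]\[C:8](C)=[O:4])[C:6](=O)CC#N` and the 3-furyl member `C/[N:5]=[C:9](C)/[CH:1]=[C:8](/C)[O:4][C:6](=O)c1ccoc1>>C[N:5](/[C:9](C)=[CH:1]\[C:8](C)=[O:4])[C:6](=O)c1ccoc1`.

As drawn, from left to right, either reaction is a 1,5-shift of an acyl group from oxygen to nitrogen.

The one change is the group on the acyl carbon C6: a cyanomethyl group in the cyanomethyl member, a 3-furyl group in the 3-furyl member. The cyanomethyl group is a methylene carrying a cyano group. The 3-furyl group is a furan ring of five atoms, one of them oxygen, and a ring carbon with no bond to the ring oxygen ties it to the carbonyl carbon. The rest of the two starting molecules is identical.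

Each one is an enol ester: O4 sits on C8, which carries a methyl group and a double bond to C1. C1 is bonded to C9, the imine carbon, which carries a methyl group and a double bond to N5, and N5 carries a methyl group. So the acyl group starts on oxygen at one end of the chain O4, C8, C1, C9, N5, with the imine nitrogen at the other end.

In both reactions N5-C6 forms and O4-C6 breaks. Along the chain, N5-C9 drops to a single bond, C9-C1 rises to a double bond, C1-C8 drops to a single bond and C8-O4 rises to a double bond. The changed group stands on C6 itself, the atom shared by N5-C6 and O4-C6, and it stays bonded to C6. Each product is a tertiary amide: N5 carries the methyl group, the acyl group and the alkene carbon C9, and the other end of the chain is now a methyl ketone.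

Each structure is optimised at B3LYP-D3(BJ)/def2-SVP, and the harmonic frequencies are computed on it at the same level; the level B3LYP-D3(BJ)/def2-SVP and the gas phase apply to every barrier here; either member's barrier starts from the reactant at its lowest located minimum; which barrier is the lower is said only for gaps over 1.0 kcal/mol; for the free energies every molecule counts as an ideal gas at 1 atm and 298.15 K.

In electronic energy, the cyanomethyl member has a barrier of 2.5 kcal/mol and the 3-furyl member one of 6.8 kcal/mol, a gap of 4.3 kcal/mol with the cyanomethyl member as the lower.

For the cyanomethyl member the barrier in free energy is 3.8 kcal/mol, for the 3-furyl member it is 8.4 kcal/mol, a gap of 4.6 kcal/mol with the cyanomethyl member as the lower.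

The change from electronic energy to free energy moves the cyanomethyl member's barrier by +1.3 kcal/mol and the 3-furyl member's by +1.6 kcal/mol; taken as the 3-furyl member's barrier less the cyanomethyl member's, the gap is +4.3 kcal/mol in electronic energy and +4.6 kcal/mol in free energy, a move of 0.3 kcal/mol.

With 171 pairs of 150 reactions of this class counted, a barrier's move has a median size of 2.2 kcal/mol, a gap's move one of 0.4 kcal/mol, and eight of ten gaps move by no more than 1.0 kcal/mol; among the 104 pairs with a called gap in electronic energy the order is the same in free energy for 93, the other way round for none and too close to call for 11; this pair is among those counted.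

When a further pair of the class is taken up, the gap in electronic energy stands for the gap in free energy, give or take 1.0 kcal/mol in eight cases of ten; against a gap's 0.4 kcal/mol, a barrier's own median move is 2.2 kcal/mol: twice as much or more; these numbers are on the change of the kind of energy alone, not on how true the harmonic treatment is.

This pair's gap moves by 0.3 kcal/mol, within the allowance of 1.0 kcal/mol; the order of the two holds, with the cyanomethyl member the lower in electronic energy as in free energy.

How often such an estimate holds was counted on some computed cases of the class; for further cases it may hold less often.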